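Which bonds have to be made, and which unmade, in `COc1c(CO)c(/[CH:3]=[CH:9]/C(=O)O)oc(=O)c1CO.C1[CH:1]=[CH:2][CH:6]=[CH:5]1.FC(F)(F)c1cc(NC(=S)Nc2cc(C(F)(F)F)cc(C(F)(F)F)c2)cc(C(F)(F)F)c1>>COc1c(CO)c([C@@H:3]2[C@@H:9](C(=O)O)[C@@H:5]3C[C@H:1]2[CH:2]=[CH:6]3)oc(=O)c1CO.FC(F)(F)c1cc(NC(=S)Nc2cc(C(F)(F)F)cc(C(F)(F)F)c2)cc(C(F)(F)F)c1`? C3-C1 and C9-C5 are new on the right-hand side. Nothing drawn is severed outright. C3-C9 becomes single, C1-C2 and C6-C5 drop to single bonds as well, and C2-C6 becomes double. The reaction is a Diels-Alder reaction of an unsaturated carbonyl compound with a thiourea beside it.

What sits on the reacting atoms? The substrate holds a six-membered ring with one ring oxygen, a ring carbonyl, a methoxy group and two hydroxymethyl groups. C3 is bonded to the ring carbon next to that ring oxygen, and C9 bears the carboxylic acid group. In the cyclopentadiene, C1 and C5 flank the ring's methylene carbon. The diaryl thiourea is drawn the same on both sides of the arrow, and the drawing leaves open what it does in this step.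

A careful reader has to ask several things before accepting any account of this step. With different groups on C3 and C9, do the new bonds have equal lengths at the transition state, or is one shorter? What bond order does each carry there? And what has become of the bonds that change their order? The source of both geometries and energies is OrbMol v2, a neural network potential. The potential imitates ωB97M-V with def2-TZVPD. A small network trained on related steps at the potential's target DFT level corrected both geometries and energies.

Take length: C3-C1 in the transition structure, 2.16 Å, is shorter than C9-C5, 2.25 Å. What are those distances to be held against? The product shows C3-C1 at 1.57 Å at the end of the path and C9-C5 measuring 1.57 Å at the product end.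

Lengths leave the other questions open, and the yardstick for them needs stating: Wiberg bond orders stem from GFN2-xTB. The new bonds carry a C3-C1 bond order of 0.34 at the transition state and a C9-C5 bond order of 0.28. On the substrate's side, the calculation yields a C3-C9 bond order of 1.40. The cyclopentadiene's side shows a C1-C2 bond order of 1.44, a C2-C6 bond order of 1.41 and a C6-C5 bond order of 1.46.

Only now does energy become the question, and its terms must be fixed: the scale is gas-phase electronic energy, from the reactant-side minimum; in that minimum the molecules form one complex. How large is the barrier? The calculation puts this step at a 16.0 kcal/mol barrier. And where does the step finish? The last number to ask for is a reaction energy that comes to -23.3 kcal/mol, from start to end of the path, where the products remain together as one complex. The barrier counts from a single conformer and arrangement of the partners, and a lower one may exist. Not drawn is a hydrogen bond at all three points, from a hydrogen on nitrogen of the diaryl thiourea to a carbonyl oxygen (two bonds from C9). The drawing leaves out a hydrogen bond from another hydrogen on nitrogen of the diaryl thiourea to a carbonyl oxygen (two bonds from C9), present at all three points.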